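In `[N-:2]=[N+:9]=[O:3].COc1cccc([C:1]#[C:4]C)c1>>COc1cccc(-[c:1]2[n:2][n:9][o:3][c:4]2C)c1` the bonds that have to be made are O3-C4, from the oxygen end of nitrous oxide to the alkyne carbon that carries the methyl group, and N2-C1, from the nitrogen end to the alkyne carbon that carries the aryl ring; none has to be broken outright. Nitrous oxide is a chain of three atoms, with N9 in the middle and doubly bound to both ends. N9 bears a formal positive charge, N2 a formal negative charge, and O3 none. The other molecule is an internal alkyne with its triple bond between C1 and C4. The group on C4 is a plain methyl group, while the group on C1 is a benzene ring with a methoxy group meta to the point of attachment. Neither alkyne carbon carries a hydrogen. What is new in the product is a ring of five atoms, in which N2 now bears C1 and O3 now bears C4, with N9 between N2 and O3. The triple bond between C1 and C4 gives way to a ring bond, and the formal charges on N2 and N9 are gone. For this reaction's class there is a card (a summary in numbers, counted over reactions of one class), made from 39 reactions that we computed ourselves; as drawn, each is a 1,3-dipolar cycloaddition of nitrous oxide to an alkyne; they all pair nitrous oxide with a disubstituted alkyne. A barrier counts from the separated molecules; all energies are electronic, at ωB97M-V/def2-TZVP//B3LYP-D3(BJ)/def2-SVP in the gas phase. On the card the middle eight tenths of the barriers run from 27.3 kcal/mol to 30.2 kcal/mol, around a median of 29.0 kcal/mol. For a member left out, the estimate by the others' median lies 1.0 kcal/mol from its calculated barrier on the mean; it comes within two kcal/mol for 95% of the members. For this reaction, left out of the count, the card says 28.9 kcal/mol. Computed, this reaction's barrier comes to 29.9 kcal/mol. The range of eight in ten of the card's barriers has this one inside it. At 1.0 kcal/mol too low, the estimate's miss is about as large as the card's mean error of 1.0 kcal/mol. At the saddle point, O3-C4 spans 2.12 Å to 2.22 Å over the card's middle eight tenths, is estimated at 2.18 Å and calculated at 2.17 Å; N2-C1 spans 1.98 Å to 2.07 Å over the card's middle eight tenths, is estimated at 2.04 Å and calculated at 2.07 Å.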